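`F[C:6][Cl:5].CC(C)[SiH3:2]`

Let us start at the board with what is drawn. C6 carries a fluorine and the chlorine Cl5, and Si2 carries an isopropyl group and three hydrogens, one of them H2. We write the reaction out in full: `F[C:6][Cl:5].CC(C)[SiH3:2]>>CC(C)[SiH2:2][C@H:6](F)[Cl:5]`. As drawn, from left to right, this step is an insertion of a singlet carbene into the Si-H bond of a hydrosilane.

Reading across the arrow, C6-Si2 forms, C6-H2 forms, and Si2-H2 breaks. On the right, C6 holds four substituents: fluorine, chlorine, Si2 and the former H2. Si2 keeps its isopropyl group and two hydrogens.

We have a single saddle point for this step. It was optimised, along with the minima on both sides, at B3LYP-D3(BJ)/def2-SVP in the gas phase, and every other level here is a single point on those geometries. What do we want to ask of them? How high is the barrier at each level? How many kcal/mol separate one level's barrier from another's?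

The setting, unless another is named: electronic energy, B3LYP-D3(BJ)/def2-SVP, the gas phase, with a barrier measured from the separated molecules. The calculation gives us a 3.4 kcal/mol barrier in electronic energy above the separated molecules at B3LYP-D3(BJ)/def2-SVP in the gas phase as our starting value. Now we go through the single points, one functional after another, and within a functional one basis set after another. The first entry on the board is an 8.1 kcal/mol barrier in electronic energy above the separated molecules at B3LYP/def2-SVP//B3LYP-D3(BJ)/def2-SVP in the gas phase. Beside it we write a 4.6 kcal/mol barrier in electronic energy above the separated molecules at B3LYP-D3(BJ)/def2-TZVP//B3LYP-D3(BJ)/def2-SVP in the gas phase. The second functional brings a 4.7 kcal/mol barrier in electronic energy above the separated molecules at M06-2X/6-311+G(d,p)//B3LYP-D3(BJ)/def2-SVP in the gas phase. Its other basis set brings a 4.7 kcal/mol barrier in electronic energy above the separated molecules at M06-2X/def2-TZVP//B3LYP-D3(BJ)/def2-SVP in the gas phase. The third functional brings a 6.6 kcal/mol barrier in electronic energy above the separated molecules at ωB97X-D/6-311+G(d,p)//B3LYP-D3(BJ)/def2-SVP in the gas phase.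

Now we turn to the two ends of the path, in the same order of levels. How much energy lies between the two sides of the arrow? We start with a -72.4 kcal/mol reaction energy in electronic energy between the separate, relaxed molecules of the two sides at B3LYP-D3(BJ)/def2-SVP in the gas phase. The next entry is a -67.4 kcal/mol reaction energy in electronic energy between the separate, relaxed molecules of the two sides at B3LYP/def2-SVP//B3LYP-D3(BJ)/def2-SVP in the gas phase. Then we have a -69.3 kcal/mol reaction energy in electronic energy between the separate, relaxed molecules of the two sides at B3LYP-D3(BJ)/def2-TZVP//B3LYP-D3(BJ)/def2-SVP in the gas phase. For the second functional we note a -74.4 kcal/mol reaction energy in electronic energy between the separate, relaxed molecules of the two sides at M06-2X/6-311+G(d,p)//B3LYP-D3(BJ)/def2-SVP in the gas phase. Its other basis set comes with a -72.4 kcal/mol reaction energy in electronic energy between the separate, relaxed molecules of the two sides at M06-2X/def2-TZVP//B3LYP-D3(BJ)/def2-SVP in the gas phase. The row closes with a -72.1 kcal/mol reaction energy in electronic energy between the separate, relaxed molecules of the two sides at ωB97X-D/6-311+G(d,p)//B3LYP-D3(BJ)/def2-SVP in the gas phase.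

Back to the barrier, and to how each level stands against the level of the geometry. At B3LYP-D3(BJ)/def2-SVP, in electronic energy, the D3(BJ) dispersion term lowers the barrier, counted from the separated molecules, by 4.7 kcal/mol. Staying with the first functional, with B3LYP-D3(BJ)/def2-SVP as the reference, B3LYP-D3(BJ)/def2-TZVP//B3LYP-D3(BJ)/def2-SVP gives a barrier, counted from the separated molecules, that is 1.2 kcal/mol higher, in electronic energy in the gas phase. For the second functional, with B3LYP-D3(BJ)/def2-SVP as the reference, M06-2X/6-311+G(d,p)//B3LYP-D3(BJ)/def2-SVP gives a barrier, counted from the separated molecules, that is 1.3 kcal/mol higher, in electronic energy in the gas phase. With its other basis set, with B3LYP-D3(BJ)/def2-SVP as the reference, M06-2X/def2-TZVP//B3LYP-D3(BJ)/def2-SVP gives a barrier, counted from the separated molecules, that is 1.3 kcal/mol higher, in electronic energy in the gas phase. And for the third functional, with B3LYP-D3(BJ)/def2-SVP as the reference, ωB97X-D/6-311+G(d,p)//B3LYP-D3(BJ)/def2-SVP gives a barrier, counted from the separated molecules, that is 3.2 kcal/mol higher, in electronic energy in the gas phase.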